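`C[S@:8](=[O:1])[C@@:9](C)(c1ccc(F)cc1)[CH3:5]`

Three bonds have to change in this step as drawn: H5-O1 has to form, and H5-C5 and C9-S8 have to break. As drawn, the reaction is `C[S@:8](=[O:1])[C@@:9](C)(c1ccc(F)cc1)[CH3:5]>>C[S:8][OH:1].C[C:9](c1ccc(F)cc1)=[CH2:5]`. As drawn, from left to right, this step is a sulfoxide syn elimination.

In the reactant `C[S@:8](=[O:1])[C@@:9](C)(c1ccc(F)cc1)[CH3:5]`, S8 carries a methyl group, O1 and C9. C9 in turn bears S8, the fluorophenyl ring and two methyl groups, and C5 is the carbon of one of these methyl groups. H5 is one of the hydrogens on C5. Nothing joins O1 to H5 in the reactant, so H5 has to cross from C5 to O1. The products are two separate molecules. `C[S:8][OH:1]` holds S8, O1 and H5, with the methyl group still on S8 and the former H5 now on O1. `[CH2:5]=[C:9](C)c1ccc(F)cc1` holds C9 and C5, with the fluorophenyl ring and the remaining methyl group on C9. C5-C9 rises to a double bond, and S8-O1 drops to a single bond. The drawing leaves three matters open: where on the path the transition state lies, how high it stands, and whether the bonds change together or one after the other.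

Throughout, the level is B3LYP-D3(BJ)/def2-SVP in the gas phase and the energies are given in electronic energy, unless something else is named; a barrier is counted from the minimum at the reactant end of the path. In what comes, the bond orders are of Wiberg's kind, in the IAO basis. The atoms to watch along the path are H5, O1, C5, C9 and S8: at 1% of the stretch of the path in which the bonds change the electronic energy at B3LYP-D3(BJ)/def2-SVP in the gas phase is 5.9 kcal/mol above the minimum at the reactant end of the path, with H5-O1 at 2.20 Å (bond order 0.03), H5-C5 at 1.10 Å (0.93), C9-S8 at 2.02 Å (0.70).

Where does the transition state lie in this stretch? The transition state comes at 68% of the stretch of the path in which the bonds change. How high does it stand? The calculation gives a 19.5 kcal/mol barrier in electronic energy above the minimum at the reactant end of the path at B3LYP-D3(BJ)/def2-SVP in the gas phase. Beside it stands a 34.2 kcal/mol barrier in electronic energy above the minimum at the reactant end of the path at ωB97M-V/def2-TZVP//B3LYP-D3(BJ)/def2-SVP in the gas phase.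

Do H5-C5 and H5-O1 change together or one after the other? Along the path H5-C5 and H5-O1 change together. Along the path the bonds change in one stage. Which of the two has come further at the transition state? H5-C5 and H5-O1 are about equally far along at the transition state. How far have the three forming and breaking bonds come at that point? The three forming and breaking bonds have made 52% of their change in bond order at the transition state, on average: by that measure (under 40% early, over 60% late) it is central; where it lies on the way, in per cent of the stretch, is another measure. Where along the stretch does each of them reach the middle of its change? C9-S8 reaches half of its change at 60% of the stretch of the path in which the bonds change, H5-C5 reaches half of its change at 68% of that stretch, and H5-O1 reaches half of its change at 69% of that stretch.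

Look again at H5, C5 and S8: at 97% of the stretch of the path in which the bonds change the electronic energy at B3LYP-D3(BJ)/def2-SVP in the gas phase is 6.6 kcal/mol above the minimum at the reactant end of the path, with H5-O1 at 0.99 Å (bond order 0.78), H5-C5 at 1.85 Å (0.09), C9-S8 at 2.87 Å (0.06). The point at 97% of that stretch is not the path's end: its energy stands 5.1 kcal/mol above the minimum at the product end of the path. The reaction carries a 1.5 kcal/mol reaction energy in electronic energy between the minima at the two ends of the path at B3LYP-D3(BJ)/def2-SVP in the gas phase. A basis as small as def2-SVP describes oxidised sulfur poorly. On the same geometries the more reliable ωB97M-V/def2-TZVP gives this step a reaction energy of +10.2 kcal/mol.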